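`C1C[O:1][CH2:8][O:4]C1`

What does it take for a dioxane ring to give off a hydrogen molecule from a single carbon, and what should I allow for on a next step of this sort?

Begin with the bonds to be made and broken: H8a-H8b has to form, and C8-H8a and C8-H8b have to break, in this reaction as drawn: `C1C[O:1][CH2:8][O:4]C1>>C1C[O+:1]=[C-:8][O:4]C1.[H][H]`. What is called its class here: steps of two public data sets, computed anew, whose bonds form, break and change in order between the same elements and in the same pattern as this one's.

Take the reactant, `C1C[O:1][CH2:8][O:4]C1`, slowly. It is a saturated ring of six atoms. Going round it, you meet O1, C8, O4 and a chain of three methylene carbons that closes the ring. C8 is the carbon between the two ring oxygens, and it is the one reacting carbon: it carries a bond to O1, a bond to O4, and the two hydrogens H8a and H8b. It bears no carbon substituent at all, and each oxygen has its two ring bonds and nothing beyond them. The three methylene groups carry hydrogens of their own, and none of their bonds stands among the changes.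

Both departing hydrogens sit on the same carbon, so H8a and H8b leave as one molecule, `[H][H]`, and no other part of the ring departs. At the saddle point C8, H8a and H8b form a ring of three atoms, and O1-C8 lies outside that ring.

The other product is `[C-:8]1=[O+:1]CCC[O:4]1`. What is new in it lies at C8. O1-C8 rises to a double bond. O1 now bears a formal positive charge, and C8 bears a formal negative charge and no hydrogen. As drawn, C8-O4 is a single bond on both sides of the arrow. The ring of six atoms remains, and the molecule as a whole is neutral.

Both barriers are electronic energies in the gas phase, counted from the minimum at the reactant end of the path, on geometries from B3LYP-D3(BJ)/def2-SVP. The barrier of this step: 82.8 kcal/mol at B3LYP/def2-SVP; 82.2 kcal/mol at B3LYP-D3(BJ)/def2-SVP; the move, -0.6 kcal/mol. For that change the class's median is -0.7 kcal/mol over 75 steps computed alike; eight of ten lie between -0.9 kcal/mol and -0.5 kcal/mol; this step lies inside that span. A next step of this class computed alike: its barrier at B3LYP/def2-SVP plus the class's median, give or take 0.2 kcal/mol, is what to expect at B3LYP-D3(BJ)/def2-SVP: it held in eight of ten or more of these steps. For this step the sum is 82.1 kcal/mol and the barrier at B3LYP-D3(BJ)/def2-SVP 82.2 kcal/mol: 0.1 kcal/mol apart, within the allowance; with nothing added the two barriers lie 0.6 kcal/mol apart; this step is itself among the 75 steps counted.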